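`COC(=O)Oc1ccc[n:1]c1.C[C:4](=[O:9])[O:2][OH:8]`

Start with what is drawn, before anything moves. You have a pyridine ring whose nitrogen, N1, carries no substituent, and a carbonate group on a ring carbon separated from N1 by one ring carbon. The partner is a peracid: O8 carries H8 and is bonded to O2, O2 is bonded to C4, and C4 bears a methyl group and the doubly bonded O9. Here is the step: `COC(=O)Oc1ccc[n:1]c1.C[C:4](=[O:9])[O:2][OH:8]>>COC(=O)Oc1ccc[n+:1]([O-:8])c1.C[C:4]([OH:9])=[O:2]`. The step drawn here, read from left to right, is an oxidation of a pyridine at nitrogen to its N-oxide by a peracid.

Which bonds have to change? N1-O8 forms and H8-O9 forms, while O8-H8 breaks and O8-O2 breaks. O2-C4 gains double-bond character and C4-O9 drops to a single bond.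

What would you expect from the structures alone? The forecaster pictured O8 moving to N1 in one concerted event with H8 passing to O9. It reasoned that no free charged intermediates would be needed and that this should keep the barrier down. The forecaster expected the carbonate group to make the lone pair on N1 somewhat less available, which should push the barrier up slightly. The forecaster reasoned that trading the weak oxygen-oxygen bond for a nitrogen-oxygen bond would release energy. It thought that the acyl fragment would gain the stability of a carboxylic acid. The forecaster concluded that the step should run clearly downhill.

So how high is the climb? What follows is electronic energy at ωB97M-V/def2-TZVP on geometries from B3LYP-D3(BJ)/def2-SVP in the gas phase, with each barrier counted from the separated molecules, wherever nothing else is named. For this saddle point the calculation finds a barrier that comes to 23.9 kcal/mol above the separated molecules, in electronic energy at ωB97M-V/def2-TZVP//B3LYP-D3(BJ)/def2-SVP in the gas phase. The blind forecast of 16.0 kcal/mol for the barrier in electronic energy above the separated molecules at ωB97M-V/def2-TZVP//B3LYP-D3(BJ)/def2-SVP in the gas phase lies 7.9 kcal/mol under the calculated value.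

But which number do you mean when you say "the barrier"? Take zero-point energy next, and you arrive at a barrier that comes to 23.5 kcal/mol above the separated molecules, in electronic energy with zero-point energy at ωB97M-V/def2-TZVP//B3LYP-D3(BJ)/def2-SVP in the gas phase. The enthalpy of activation is the difference in heat content between the saddle point and the reactants, vibrational energy included. For this step you get a barrier that comes to 23.7 kcal/mol above the separated molecules, in enthalpy at ωB97M-V/def2-TZVP//B3LYP-D3(BJ)/def2-SVP in the gas phase.

And free energy? Here you reach a barrier that comes to 33.9 kcal/mol above the separated molecules, in free energy (harmonic, 1 atm) at ωB97M-V/def2-TZVP//B3LYP-D3(BJ)/def2-SVP in the gas phase. Treat the low modes after Grimme and the figure becomes a barrier that comes to 35.9 kcal/mol above the separated molecules, in free energy (low modes after Grimme, 1 atm) at ωB97M-V/def2-TZVP//B3LYP-D3(BJ)/def2-SVP in the gas phase. Now change the standard state, and the harmonic treatment stands at a barrier that comes to 32.0 kcal/mol above the separated molecules, in free energy (harmonic, 1 M) at ωB97M-V/def2-TZVP//B3LYP-D3(BJ)/def2-SVP in the gas phase. The Grimme treatment then stands at a barrier that comes to 34.0 kcal/mol above the separated molecules, in free energy (low modes after Grimme, 1 M) at ωB97M-V/def2-TZVP//B3LYP-D3(BJ)/def2-SVP in the gas phase.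

Where does the step lead? The blind forecast of -22.0 kcal/mol for the reaction energy in electronic energy between the separate, relaxed molecules of the two sides at ωB97M-V/def2-TZVP//B3LYP-D3(BJ)/def2-SVP in the gas phase lies 1.8 kcal/mol under the calculated value and counts as a hit. The two sides show a reaction energy that comes to -20.2 kcal/mol between the separate, relaxed molecules of the two sides, in electronic energy at ωB97M-V/def2-TZVP//B3LYP-D3(BJ)/def2-SVP in the gas phase. The path yields a reaction energy that comes to -25.7 kcal/mol between the minima at the two ends of the path, in electronic energy at ωB97M-V/def2-TZVP//B3LYP-D3(BJ)/def2-SVP in the gas phase. The geometry optimisation yields a reaction energy that comes to -28.3 kcal/mol between the minima at the two ends of the path, in electronic energy at B3LYP-D3(BJ)/def2-SVP in the gas phase.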